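What the forecaster could see was the pair of drawn structures, `C[O:8][CH:4](C)/[C:5](C)=[C:1](/C)N` and `C[O:8][C:1](C)(N)/[C:5](C)=[CH:4]/C`, the list of bonds that change, and the method to be used; no energy, no length and no bond order from the calculation was at hand. The drawings say this much. The methoxy oxygen O8 is bonded to C4 in the reactant and to C1 in the product. C4-O8 breaks and C1-O8 forms. The double bond drawn between C5 and C1 in the reactant stands between C4 and C5 in the product. C1 carries the amino group and a methyl group throughout, and C4 and C5 carry a methyl group each. The reacting atoms C1, C5, C4 and O8 make up a ring of four atoms at the transition state.

The forecaster reasoned that a shift of this kind through a four-membered array would be very costly on a plain hydrocarbon frame. It thought that the amino group on C1 would change the matter. As C4-O8 stretched, the three-carbon unit was expected to become cation-like, and the nitrogen lone pair was expected to spread into it. The departing methoxy group was expected to take on alkoxide character, so that the transition state would look like a tight ion pair. The forecaster argued that the missing solvent would keep such charge separation expensive, yet it expected a cost well under that of the unassisted shift. The forecaster judged that the step should be close to thermoneutral, and from this it inferred that the transition state would be central. Both distances to oxygen were expected to be long, with O8 expected to sit closer to C4 than to C1.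

Geometry comes before energy. In the optimised saddle point, which has a single imaginary frequency of 175i cm-1, the new contact is found as C1-O8 at 2.41 Å at the transition state. On this distance, the forecast of 2.20 Å for C1-O8 was 0.21 Å too short. The bond being given up starts from C4-O8 at 1.45 Å at the reactant end of the path, and the saddle point shows C4-O8 at 2.27 Å at the transition state. The forecast of 2.05 Å for C4-O8 was 0.22 Å too short.

How far has each bond come in terms of bonding? For what follows, charges are IAO charges and bond orders are Wiberg bond orders in the IAO basis, at B3LYP-D3(BJ)/def2-SVP. The computed wavefunction yields a C1-O8 bond order of 0.20 at the transition state and a C4-O8 bond order of 0.27. Counted as progress, C1-O8 has covered 21% of the way to its product bond order, while C4-O8 has covered 71% of the way to its product bond order. Over both, on average the two forming and breaking bonds stand at 46% of their change in bond order. Regarding the place of the saddle point on the path, the blind forecast that the transition state would be central holds: the transition state is central.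

The oxygen atom carries a charge of -0.40 e on O8 at the reactant end of the path and a charge of -0.66 e on O8 at the transition state.

The remaining question is how high the saddle point lies. By way of convention, the level is ωB97M-V/def2-TZVP//B3LYP-D3(BJ)/def2-SVP in the gas phase and the energies are given in electronic energy, unless something else is named; a barrier is counted from the minimum at the reactant end of the path. The two ends of the path are linked by a reaction energy in electronic energy between the minima at the two ends of the path at ωB97M-V/def2-TZVP//B3LYP-D3(BJ)/def2-SVP in the gas phase that comes to -0.7 kcal/mol. The calculation finds a 55.5 kcal/mol barrier in electronic energy above the minimum at the reactant end of the path at ωB97M-V/def2-TZVP//B3LYP-D3(BJ)/def2-SVP in the gas phase. Against this value, the blind forecast of 33.0 kcal/mol for the barrier in electronic energy above the minimum at the reactant end of the path at ωB97M-V/def2-TZVP//B3LYP-D3(BJ)/def2-SVP in the gas phase was 22.5 kcal/mol too low.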